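`C[C:7]#[N+:2][O-:3].O=C1C=CC(=O)[CH:9]=[C:6]1Cl`

The ring in which the bonds change has five atoms, C7, N2 and O3 from one molecule and C9 and C6 from the other: `C[C:7]#[N+:2][O-:3].O=C1C=CC(=O)[CH:9]=[C:6]1Cl>>C[C:7]1=[N:2][O:3][C@:6]2(Cl)C(=O)C=CC(=O)[C@H:9]12`.

The small molecule is a three-atom chain with a methyl group on its carbon end. C7 carries that methyl group and a triple bond to N2, which has a positive formal charge, and N2 is bonded to O3, which has a negative formal charge. The other molecule is a six-membered carbon ring with two ketone groups across from each other and two carbon-carbon double bonds. One of these double bonds is C9-C6, and it is the one that reacts. C6 carries a chlorine atom, C9 carries a hydrogen, and each stands right next to a ketone carbon.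

Two bonds form: C7-C9 joins the carbon end of the small molecule to the hydrogen-bearing ring carbon, and O3-C6 joins its oxygen end to the chlorine-bearing ring carbon. C7-N2 drops to a double bond, and C9-C6 drops to a single bond. The product has a new five-membered ring that shares C9 and C6 with the six-membered ring. C6 now bears chlorine and O3, C9 bears hydrogen and C7, and N2 and O3 carry no formal charge.

The numbers of 34 reactions of our own computing, each, as drawn, a 1,3-dipolar cycloaddition of a nitrile oxide to an alkene, stand together on a card (a summary in numbers, counted over reactions of one class) of this reaction's class; without exception they pair a nitrile oxide with a 2-substituted 1,4-benzoquinone; in all they have 13 to 14 non-hydrogen atoms. The setting: electronic energy, ωB97M-V/def2-TZVP//B3LYP-D3(BJ)/def2-SVP, the gas phase; a barrier is measured from the separated molecules. Eight of ten barriers of the card lie between 6.2 kcal/mol and 13.3 kcal/mol; the median is 8.0 kcal/mol. With each member left out in turn, the median of the others misses its barrier by 2.2 kcal/mol on the mean and comes within two kcal/mol for 62% of them. The card's estimate for this reaction, made without it, comes to 7.9 kcal/mol. For this reaction the calculation gives a barrier of 8.5 kcal/mol. The range of eight in ten of the card's barriers has this one inside it. The estimate is 0.6 kcal/mol too low; this miss is smaller than the card's mean error, 2.2 kcal/mol. At the saddle point, C7-C9: between 2.12 Å and 2.22 Å in eight of ten of the card's reactions, 2.17 Å by the card's estimate, 2.09 Å in the calculation; O3-C6: between 2.21 Å and 2.40 Å in eight of ten of the card's reactions, 2.29 Å by the card's estimate, 2.31 Å in the calculation.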